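The forecaster's first thought on seeing `CC([CH:5]=[O:3])[C:9](C)([OH:6])[CH2:7]C` beside `CC([CH:5]([OH:3])[CH2:7]C)[C:9](C)=[O:6]` is that the carbonyl and the alcohol would swap places in a single motion. Let us put that on the board before we look at anything else. The ethyl group hangs on the alcohol carbon C9 through its methylene carbon C7. The aldehyde carbon is C5, its oxygen O3. The hydroxyl oxygen is O6 and it carries H6. Going across, C7-C9 breaks and C5-C7 forms, O6-H6 breaks and O3-H6 forms. On the drawn structures C9-O6 rises to a double bond and C5-O3 drops to a single bond.

Now the reasoning toward the climb. The forecaster reasoned that no acid or base is at hand to help, so the molecule would have to do all the electronic reshuffling by itself. It reasoned that the electron pair of the breaking carbon-carbon bond would have to push into the aldehyde while the alcohol oxygen builds its new double bond and gives up its proton. A neutral carbon shift of this sort was expected to cost clearly more than an ordinary hydrogen transfer. The forecaster thought that the alkyl branches would help a developing positive charge somewhat, but that this help would not make the step easy.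

Then the place of the saddle point. The forecaster argued that a ketone replacing an aldehyde should release some energy, so the saddle point should sit near the middle of the path. From that it inferred that the migrating carbon should hang about equally distant from its old and its new partner. The proton was likewise expected to lie about midway between the two oxygens.

So much for what the structures suggest; we turn to the optimised saddle point, where the reacting atoms form a ring of six atoms. We take the new carbon-carbon bond as our starting question, and the geometry has C5-C7 at 2.19 Å at the transition state. On that distance, the forecast of 2.15 Å for C5-C7 is 0.04 Å shorter than the calculated value and counts as a hit. For scale we note C5-C7 at 1.54 Å at the product end of the path. The bond that the ethyl group leaves shows C7-C9 at 2.35 Å at the transition state, starting from C7-C9 at 1.55 Å at the reactant end of the path.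

Next the proton. The saddle point places O3-H6 at 1.37 Å at the transition state and O6-H6 at 1.10 Å. The forecast of 1.25 Å for O3-H6 is 0.12 Å shorter than the calculated value and counts as a hit.

How far has each bond come? A word on bookkeeping: bond orders are Wiberg bond orders in the IAO basis and charges are IAO charges, at B3LYP-D3(BJ)/def2-SVP. By that count C7-C9 has made 68% of its change in bond order at the transition state, and C5-C7 has made 41% of its change in bond order. For the proton's two bonds, O6-H6 has made 36% of its change in bond order and O3-H6 has made 34% of its change in bond order. Over the whole set, the four forming and breaking bonds have made 45% of their change in bond order on average. As to where the saddle point sits, the blind forecast that the transition state would be central holds: the transition state is central.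

We can also write up the charges on the migrating carbon: C7 with a charge of -0.25 e at the reactant end of the path and C7 with a charge of -0.38 e at the transition state. Its old partner goes through C9 with a charge of 0.25 e at the reactant end of the path and C9 with a charge of 0.36 e at the transition state.

That leaves the energies, and for them we fix the convention: energies are given in electronic energy at ωB97M-V/def2-TZVP//B3LYP-D3(BJ)/def2-SVP in the gas phase, unless something else is named, and a barrier is counted from the minimum at the reactant end of the path. Across the step the calculation finds a -2.9 kcal/mol reaction energy in electronic energy between the minima at the two ends of the path at ωB97M-V/def2-TZVP//B3LYP-D3(BJ)/def2-SVP in the gas phase. The climb to the saddle point comes out as a barrier of 66.1 kcal/mol in electronic energy above the minimum at the reactant end of the path at ωB97M-V/def2-TZVP//B3LYP-D3(BJ)/def2-SVP in the gas phase. Against this number, the blind forecast of 45.0 kcal/mol for the barrier in electronic energy above the minimum at the reactant end of the path at ωB97M-V/def2-TZVP//B3LYP-D3(BJ)/def2-SVP in the gas phase lies 21.1 kcal/mol under the calculated value.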